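How high is the barrier of this step, when I keep meeting several numbers for one saddle point?

Let us begin with the drawing: `C1CN(CC)[C@@H](C1)CNC(=O)c1c(OC)c(cc([c:2]1[O-:6])C)C.C(=C)[CH2:4][Br:8]>>[c:2]1(c(C)cc(c(c1C(=O)NC[C@H]1N(CCC1)CC)OC)C)[O:6][CH2:4]C=C.[Br-:8]`. In the substrate, O6 bears the negative charge and sits on the ring carbon C2. One ring neighbour of C2 carries a methyl group, and the other carries the amide group. The next ring carbon along from the amide carbon bears a methoxy group. The amide nitrogen is linked through a methylene group to a five-membered ring with an ethyl group on its nitrogen. In the allyl bromide, C4 is a methylene carbon that bears Br8 and a vinyl group. Comparing the two sides of the drawing, O6-C4 forms and C4-Br8 breaks, and bromide stands alone on the right with its negative charge.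

What happens here is a substitution of halide by an aryloxide.

So there are three things to ask. How high is the saddle point? What becomes of that height in another kind of energy? And from where is it counted?

For the numbers that come, counting starts at the isolated molecules, in gas-phase electronic energy, if nothing else is said. Both geometries and energies were computed with the neural network potential OrbMol v2. This step has a barrier that comes to 3.6 kcal/mol in electronic energy above the separate molecules. The barrier belongs to one initial conformer.

Free energy is the next kind to place, and its low modes need a word. The treatment after Grimme gives each vibration an entropy between that of a harmonic oscillator and that of a free rotor, closer to the rotor the softer the vibration, while zero-point energy and enthalpy stay harmonic. That saddle point then carries a barrier that comes to 17.2 kcal/mol in free energy (low modes after Grimme, 298 K, 1 atm) above the separated molecules. The barrier counted from the separated molecules goes up by 13.6 kcal/mol when free energy replaces electronic energy.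

Now the zero: do we count from the partners apart, or from the two partners held together? The second zero gives a barrier that comes to 16.2 kcal/mol in electronic energy above the complex of the two partners. The electronic barrier is 12.6 kcal/mol higher from the complex of both partners than from the isolated molecules. The free-energy counterpart is a barrier that comes to 16.1 kcal/mol in free energy above the partners' complex. The potential was built to copy ωB97M-V with def2-TZVPD.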